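Drawn out, the step is `C[N-:8][N+:6]#[C:5]c1ccc(F)cc1.Cl[C:4]#[CH:2]>>C[n:8]1[n:6][c:5](-c2ccc(F)cc2)[cH:2][c:4]1Cl`: a methyl group sits on N8, a para-fluorophenyl group on C5, a chlorine atom on C4 and a hydrogen atom on C2. The step drawn here, read from left to right, is a 1,3-dipolar cycloaddition of a nitrile imine to an alkyne.

What is each molecule? The nitrile imine `C[N-:8][N+:6]#[C:5]c1ccc(F)cc1` is an open chain of three reacting atoms, N8, N6 and C5. N8 carries a formal negative charge and N6 a formal positive charge. A single bond joins N8 to N6, and a triple bond joins N6 to C5. The fluorine stands para to C5 on the six-membered carbon ring. The alkyne `[CH:2]#[C:4]Cl` brings two reacting atoms, C2 and C4, joined by a triple bond. C2 is the end that carries hydrogen, and C4 is the end that carries chlorine.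

Which bonds are new? Two bonds form, and both join an end of the chain to the alkyne. C5-C2 forms between the carbon bearing the aryl group and the carbon bearing hydrogen. N8-C4 forms between the methylated nitrogen and the carbon bearing chlorine.

Which drawn bonds change their order? C5-N6, a triple bond as drawn, drops to a double bond. C2-C4, also a triple bond as drawn, drops to a double bond.

What is new in the product? The product `C[n:8]1[n:6][c:5](-c2ccc(F)cc2)[cH:2][c:4]1Cl` holds a five-membered ring closed through N8, N6, C5, C2 and C4, and it carries no formal charges. N8 bears the methyl group, C5 the aryl group, C2 the hydrogen and C4 the chlorine, while N6 bears no substituent.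

Barriers from the separated molecules, in electronic energy, in the gas phase, on geometries optimised at B3LYP-D3(BJ)/def2-SVP. This step's barrier is 9.7 kcal/mol at B3LYP/def2-SVP and 3.6 kcal/mol at B3LYP-D3(BJ)/def2-SVP: it moves by -6.1 kcal/mol. Eight of ten of the 103 steps of its class computed alike show a move between -7.5 kcal/mol and -4.8 kcal/mol, with a median of -5.8 kcal/mol: this step lies inside that span. For a next step of this class computed alike: add the class's median to the barrier at B3LYP/def2-SVP and allow for 1.7 kcal/mol: in eight of ten or more of these steps the sum lay that near the barrier at B3LYP-D3(BJ)/def2-SVP. This step's own sum, 3.9 kcal/mol, misses its barrier at B3LYP-D3(BJ)/def2-SVP by 0.3 kcal/mol: within the allowance; with nothing added the two barriers lie 6.1 kcal/mol apart; this step is itself among the 103 steps counted.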